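Student: What does this molecule turn into, and which bonds are new on the product side?

Tutor: Start with the groups on the reacting atoms in the drawing, `C[C:2]#[N+:5][N-:9][C:4](c1ccccc1F)=[CH2:6]>>C[C:2]1=[N:5][N:9]=[C:4](c2ccccc2F)[CH2:6]1`. C2 carries a methyl group, C4 carries a phenyl ring with fluorine ortho to its point of attachment, and C6 is a methylene end with two hydrogens. The step drawn here, read from left to right, is a 1,5-electrocyclisation of an N-vinyl nitrile imine.

The reactant is a single open-chain molecule. Its backbone is a run of five atoms, C2, N5, N9, C4 and C6, with a triple bond C2-N5, a formal positive charge on N5, a formal negative charge on N9, and a double bond C4-C6. The product is a single neutral molecule, a five-membered ring holding two neighbouring nitrogens. One new bond stands on the product side: C2-C6 forms, closing the backbone into that ring. None of the drawn bonds breaks. Elsewhere the drawing differs too: C2-N5 is triple on the reactant side and double on the product side, N9-C4 rises to a double bond, and C4-C6 drops to a single bond. The formal charges on N5 and N9 are gone from the product side.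

Both reaction energies are differences between the reactant and the product, each at its lowest located minimum, product side less reactant side; in this class one molecule becomes another; geometries, harmonic frequencies and energies are all computed at B3LYP-D3(BJ)/def2-SVP in the gas phase; 298.15 K, every species an ideal gas at 1 atm. For this step the calculation gives a reaction energy of -43.2 kcal/mol in electronic energy and of -38.5 kcal/mol in free energy: its correction is +4.7 kcal/mol. This correction is made of +0.5 kcal/mol in zero-point energy and thermal enthalpy and +4.2 kcal/mol in the entropy term. Taking every class together, over 14,077 computed steps in which one molecule becomes another, none larger than 26 non-hydrogen atoms, 0.0 kcal/mol is the median correction, and from -1.7 kcal/mol to +2.8 kcal/mol lie four in five; a step of an unknown class can go by its electronic reaction energy alone, give or take 2.8 kcal/mol. Among 133 counted steps of this class the median correction is +3.5 kcal/mol; +2.4 kcal/mol to +4.0 kcal/mol holds four in five; this step lies over that range. The class's rule gives a further step's reaction energy in free energy as its electronic reaction energy plus 3.5 kcal/mol, give or take 1.1 kcal/mol, that range's farthest reach from its median; what the margin covers is the correction's spread, not the error of a reaction energy. Here the rule by the count of molecules leaves -43.2 kcal/mol as it stands, and the calculation gives -38.5 kcal/mol: a gap of 4.7 kcal/mol, outside that rule's margin of 2.8 kcal/mol. With the class's median instead, -43.2 kcal/mol plus 3.5 kcal/mol makes -39.7 kcal/mol, 1.2 kcal/mol away from the computed -38.5 kcal/mol, outside the class's margin of 1.1 kcal/mol; on this step the class's rule is the closer of the two. With the geometries unchanged, a better level, ωB97M-V/def2-TZVP, gives this step an electronic reaction energy of -53.9 kcal/mol.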